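I start with the diazo compound, `C=C[C:3](=[N+:4]=[N-:6])C(=O)OC`. C3 is the diazo carbon. It carries two groups, a vinyl group and a methyl ester group. N4 is the central nitrogen and bears the formal plus charge. N6 is the terminal nitrogen and bears the formal minus charge. The partner is cyclopropene, `[CH:2]1=[CH:5]C1`, a ring of three carbons. C2 and C5 are its two alkene carbons, each with one hydrogen. The third ring atom is a methylene carbon.

Now I pair the ends. C3 must bond to C5, and N6 must bond to C2. Two bonds form, C3-C5 and N6-C2. C3-N4 drops to a single bond. C5-C2 drops to a single bond. The atoms C3, N4, N6, C2 and C5 end up in one new ring of five atoms. The three-membered ring stays and shares C2 and C5 with it. In the product, C3 holds four different groups: the vinyl group, the ester group, N4 and C5.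

Where is the fork? The bonds give none. Both paths make the same two bonds from the same two molecules. Path 2 is `C=C[C:3](C(=O)OC)=[N+:4]=[N-:6].C1[CH:5]=[CH:2]1>>C=C[C@:3]1(C(=O)OC)[N:4]=[N:6][C@@H:2]2C[C@H:5]12`. Path 1 is `C=C[C:3](C(=O)OC)=[N+:4]=[N-:6].C1[CH:5]=[CH:2]1>>C=C[C@:3]1(C(=O)OC)[N:4]=[N:6][C@H:2]2C[C@@H:5]12`. I compare the plain products, `C=C[C@:3]1(C(=O)OC)[N:4]=[N:6][C@@H:2]2C[C@@H:5]21` and `C=C[C@:3]1(C(=O)OC)[N:4]=[N:6][C@H:2]2C[C@H:5]21`. The mark at C3 is drawn the same in both. The marks at C2 and C5 are swapped. The two products are stereoisomers. They differ in how the fused ring at C2 and C5 relates to the two groups on C3. Each transition state holds a ring of five reacting atoms, and in each the ester carbonyl group is s-trans to the reacting C3-N4 double bond.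

The forecaster reasoned that the choice would come down to which group lies on the methylene side. The forecaster pictured the compact ester group over the three-membered ring, with a weak attraction to the methylene hydrogens. The vinyl group should prefer the open side, where it could stay coplanar with the dipole. The forecaster judged that this arrangement of the ester group belonged to path 1. The forecaster expected that path 1 would have the lower barrier.

What follows is electronic energy at ωB97M-V/def2-TZVP on geometries from B3LYP-D3(BJ)/def2-SVP in the gas phase wherever nothing else is named, with each barrier counted from the separated molecules. The blind forecast that path 1 would have the lower barrier does not hold: the barrier in electronic energy above the separated molecules at ωB97M-V/def2-TZVP//B3LYP-D3(BJ)/def2-SVP in the gas phase on path 1, 12.5 kcal/mol, and that on path 2, 12.5 kcal/mol, are about the same.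

I go to the saddle points next. Bond orders are Wiberg bond orders in the IAO basis, at B3LYP-D3(BJ)/def2-SVP. Where do the two structures stand along their paths? The transition state is early in both paths. I take path 2 and its two forming bonds. At the transition state of path 2, N6-C2 and C3-C5 are about equally far along. Path 1 comes next, with the same pair. N6-C2 and C3-C5 are about equally far along at the transition state of path 1. Now I set the two saddle points side by side. The two paths are about the same in the mean share of their change in bond order that the two forming bonds have made, the share of its change in bond order that C3-C5 has made, the share of its change in bond order that N6-C2 has made and the synchronicity, all at the transition state.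

I return to the two barriers and put them against each other. In the calculation, the barrier in electronic energy above the separated molecules at ωB97M-V/def2-TZVP//B3LYP-D3(BJ)/def2-SVP in the gas phase of path 2 and that of path 1 lie 0.0 kcal/mol apart, which counts as about the same. Path 2 and path 1 lie too close to name a winner.

What about the two products? The calculation arrives at a reaction energy on path 2 of -53.9 kcal/mol in electronic energy between the separate, relaxed molecules of the two sides at ωB97M-V/def2-TZVP//B3LYP-D3(BJ)/def2-SVP in the gas phase. Beside it stands a reaction energy on path 1 of -53.2 kcal/mol in electronic energy between the separate, relaxed molecules of the two sides at ωB97M-V/def2-TZVP//B3LYP-D3(BJ)/def2-SVP in the gas phase. The reaction energy in electronic energy between the separate, relaxed molecules of the two sides at ωB97M-V/def2-TZVP//B3LYP-D3(BJ)/def2-SVP in the gas phase on path 1, -53.2 kcal/mol, and that on path 2, -53.9 kcal/mol, are about the same.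

One more pair of barriers remains. The optimised structures also carry a barrier of 8.1 kcal/mol in electronic energy above the separated molecules at B3LYP-D3(BJ)/def2-SVP in the gas phase on path 1. Next comes a barrier of 8.2 kcal/mol in electronic energy above the separated molecules at B3LYP-D3(BJ)/def2-SVP in the gas phase on path 2. The barrier in electronic energy above the separated molecules at B3LYP-D3(BJ)/def2-SVP in the gas phase on path 1, 8.1 kcal/mol, and that on path 2, 8.2 kcal/mol, are about the same.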